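The ring of atoms in which the bonds change belongs to this reaction: `CC[C:7]#[N+:4][O-:3].C[C:2](Cl)=[CH2:9]>>CC[C:7]1=[N:4][O:3][CH2:9][C@@:2]1(C)Cl`. At the saddle point the reacting atoms C7, N4, O3, C9 and C2 form a ring of five atoms. What can be read off the drawing before any energy is asked for? On the left stands `CC[C:7]#[N+:4][O-:3]`, with an ethyl group on C7, a positive formal charge on N4 and a negative one on O3. Beside it stands `[CH2:9]=[C:2](C)Cl`, whose C2 carries chlorine and a methyl group and whose C9 is a methylene end. C7-C2 and O3-C9 are the two new bonds, and C2-C9 drops to a single bond. C7-N4 is drawn triple on the left and double on the right. The step drawn here, read from left to right, is a 1,3-dipolar cycloaddition of a nitrile oxide to an alkene.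

The saddle point and the minima on both sides were optimised at B3LYP-D3(BJ)/def2-SVP, and every other level here is a single point on those geometries. A careful reader has to ask two things. How high is the barrier at each level? And how far does each value lie from the value at the geometry's own level?

Unless something else is named, barriers are counted from the separated molecules and given in electronic energy, in the gas phase, at B3LYP-D3(BJ)/def2-SVP. What, then, is the starting value? The calculation arrives at a barrier that comes to 12.7 kcal/mol in electronic energy above the separated molecules at B3LYP-D3(BJ)/def2-SVP in the gas phase. Is that number tied to its basis set? One single point with the same functional and another basis set yields a barrier that comes to 11.6 kcal/mol in electronic energy above the separated molecules at B3LYP-D3(BJ)/6-31G(d)//B3LYP-D3(BJ)/def2-SVP in the gas phase. A third basis set brings a barrier that comes to 16.0 kcal/mol in electronic energy above the separated molecules at B3LYP-D3(BJ)/def2-TZVP//B3LYP-D3(BJ)/def2-SVP in the gas phase. What do the other functionals say? The next single point shows a barrier that comes to 13.0 kcal/mol in electronic energy above the separated molecules at PBE0-D3(BJ)/def2-SVP//B3LYP-D3(BJ)/def2-SVP in the gas phase. The remaining one shows a barrier that comes to 17.6 kcal/mol in electronic energy above the separated molecules at ωB97M-V/def2-TZVP//B3LYP-D3(BJ)/def2-SVP in the gas phase.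

Does the energy of the whole step also depend on the level? The geometry's own level assigns it a -41.8 kcal/mol reaction energy in electronic energy between the separate, relaxed molecules of the two sides at B3LYP-D3(BJ)/def2-SVP in the gas phase. The next entry in the same order is a -44.9 kcal/mol reaction energy in electronic energy between the separate, relaxed molecules of the two sides at B3LYP-D3(BJ)/6-31G(d)//B3LYP-D3(BJ)/def2-SVP in the gas phase. Then comes a -36.7 kcal/mol reaction energy in electronic energy between the separate, relaxed molecules of the two sides at B3LYP-D3(BJ)/def2-TZVP//B3LYP-D3(BJ)/def2-SVP in the gas phase. Another functional brings a -47.8 kcal/mol reaction energy in electronic energy between the separate, relaxed molecules of the two sides at PBE0-D3(BJ)/def2-SVP//B3LYP-D3(BJ)/def2-SVP in the gas phase. The remaining level brings a -46.9 kcal/mol reaction energy in electronic energy between the separate, relaxed molecules of the two sides at ωB97M-V/def2-TZVP//B3LYP-D3(BJ)/def2-SVP in the gas phase.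

That leaves the second question, for the barrier alone. How far apart are the values for the first change of basis set? From B3LYP-D3(BJ)/def2-SVP to B3LYP-D3(BJ)/6-31G(d)//B3LYP-D3(BJ)/def2-SVP the barrier, counted from the separated molecules, falls by 1.1 kcal/mol; both barriers are in electronic energy in the gas phase. And for the other basis set? From B3LYP-D3(BJ)/def2-SVP to B3LYP-D3(BJ)/def2-TZVP//B3LYP-D3(BJ)/def2-SVP the barrier, counted from the separated molecules, rises by 3.3 kcal/mol; both barriers are in electronic energy in the gas phase. What of the next level? From B3LYP-D3(BJ)/def2-SVP to PBE0-D3(BJ)/def2-SVP//B3LYP-D3(BJ)/def2-SVP the barrier, counted from the separated molecules, moves by 0.3 kcal/mol: the two values count as about the same; both barriers are in electronic energy in the gas phase. And the remaining one? From B3LYP-D3(BJ)/def2-SVP to ωB97M-V/def2-TZVP//B3LYP-D3(BJ)/def2-SVP the barrier, counted from the separated molecules, rises by 4.9 kcal/mol; both barriers are in electronic energy in the gas phase.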